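Look at the two molecules with me, and start where the forecaster started. The forecaster thought of a four-centre addition, in which an amide's carbon-nitrogen bond would be laid across the carbon-carbon double bond of a cumulene. Here is the reaction with its labels: `[C:2](=[NH:8])=[CH2:1].O=[CH:9][NH2:7]>>[H]/[N:8]=[C:2](/[CH2:1][CH:9]=O)[NH2:7]`. Reading the drawing, C2-N7 forms, C1-C9 forms, and N7-C9 breaks. For names, partner A is `[NH2:7][CH:9]=O`, which bears N7 and C9, and partner B is `[CH2:1]=[C:2]=[NH:8]`, which bears C1, C2 and N8.

Which contact would come first? The forecaster reasoned that the central carbon of the cumulene should be the electrophilic site. It mistook the amide nitrogen for the best nucleophile on the other molecule (in a neutral amide that is the carbonyl oxygen), so the attack of N7 on C2 was expected to open the event. The forecaster pictured density then building on C1, which would turn toward C9 while N7-C9 stretched. From that the forecaster inferred that C2-N7 should already be close to a bond at the saddle point and that N7-C9 should be stretched further than that.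

How high would the climb be? The forecaster argued that cleaving the amide bond and pressing four atoms into a small ring should be costly. It thought that the high energy content of the cumulene and the polar character of the exchange would take something off that cost. With one new bond expected to be advanced and the other still incomplete, the forecaster judged the transition state to be central.

Now to the calculation, beginning with geometry. The optimised saddle point has four of the labelled atoms in a ring, and it carries a single imaginary frequency of 245i cm-1. Where does the nitrogen stand relative to C2? You find a C2-N7 distance of 1.58 Å at the transition state, against a C2-N7 distance of 1.38 Å at the product end of the path. On this contact, the blind forecast of 1.65 Å for C2-N7 at the transition state is 0.07 Å longer than the calculated value and counts as a hit. Turn next to the amide bond itself. It starts from an N7-C9 distance of 1.35 Å at the reactant end of the path and reaches an N7-C9 distance of 1.56 Å at the transition state. The forecast of 1.75 Å for N7-C9 is 0.19 Å longer than the calculated value. The remaining contact of the ring shows a C1-C9 distance of 2.35 Å.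

How far have the bonds come? A word on definitions before that: the bond orders are of Wiberg's kind, in the IAO basis and the charges are IAO charges. In those terms C2-N7 has covered 64% of the way to its product bond order at the transition state, while N7-C9 has covered 40% of the way to its product bond order and C1-C9 has covered 28% of the way to its product bond order. Over all of them, the three forming and breaking bonds have made 44% of their change in bond order on average. As to the place of the saddle point on the path, the blind forecast that the transition state would be central holds: the transition state is central.

What does it cost to get there? You need the convention at this point: energies are given in electronic energy at B3LYP-D3(BJ)/def2-SVP in the gas phase, unless something else is named, and a barrier is counted from the complex of the two partners. The end of the path lies at a reaction energy of -13.3 kcal/mol in electronic energy between the minima at the two ends of the path at B3LYP-D3(BJ)/def2-SVP in the gas phase. Two further functionals were applied to the same geometries, and they give a 54.2 kcal/mol barrier in electronic energy above the complex of the two partners at M06-2X/def2-TZVP//B3LYP-D3(BJ)/def2-SVP in the gas phase and a 54.3 kcal/mol barrier in electronic energy above the complex of the two partners at ωB97M-V/def2-TZVP//B3LYP-D3(BJ)/def2-SVP in the gas phase. At the level of the geometry itself the climb comes out as a 54.9 kcal/mol barrier in electronic energy above the complex of the two partners at B3LYP-D3(BJ)/def2-SVP in the gas phase. For the height, then, the blind forecast of 38.0 kcal/mol for the barrier in electronic energy above the complex of the two partners at B3LYP-D3(BJ)/def2-SVP in the gas phase lies 16.9 kcal/mol under the calculated value.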